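On the left of `C=C/[CH:3]=[N+:6](/C)[O-:9].CC(=O)N(C)C[C:4]#[CH:2]>>C=C[C@H:3]1[N:6](C)[O:9][CH:2]=[C:4]1CN(C)C(C)=O`, C3 carries a vinyl group and a hydrogen and is double-bonded to N6. N6 carries a methyl group and O9, with a positive formal charge on N6 and a negative one on O9. In the alkyne, C2 is the terminal carbon with its hydrogen, while C4 carries the methylene group joined to the amide nitrogen. Two new bonds form, C3-C4 and O9-C2. C3-N6 drops to a single bond, and the triple bond C4-C2 is a double bond in the product. A five-membered ring closes, with the vinyl group on C3 and the amide side chain on C4.

The step drawn here, read from left to right, is a 1,3-dipolar cycloaddition of a nitrone to an alkyne.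

The saddle point and the minima on both sides were optimised at B3LYP-D3(BJ)/def2-SVP, and at that saddle point the reacting atoms form a ring of five atoms. Every other level here is a single point on those structures. How high is the barrier at the geometry's own level, and how far does the number differ at the others? What does each level give for the reaction energy?

The setting, unless another is named: electronic energy, B3LYP-D3(BJ)/def2-SVP, the gas phase, with a barrier measured from the separated molecules. The calculation finds an 8.8 kcal/mol barrier in electronic energy above the separated molecules at B3LYP-D3(BJ)/def2-SVP in the gas phase. With the dispersion term off, the step has an 18.0 kcal/mol barrier in electronic energy above the separated molecules at B3LYP/def2-SVP//B3LYP-D3(BJ)/def2-SVP in the gas phase. Another basis set brings a 7.7 kcal/mol barrier in electronic energy above the separated molecules at B3LYP-D3(BJ)/6-31G(d)//B3LYP-D3(BJ)/def2-SVP in the gas phase. A further basis set brings a 13.9 kcal/mol barrier in electronic energy above the separated molecules at B3LYP-D3(BJ)/def2-TZVP//B3LYP-D3(BJ)/def2-SVP in the gas phase.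

Now the reaction energies, level by level in the same order. The geometry's own level comes with a -46.7 kcal/mol reaction energy in electronic energy between the separate, relaxed molecules of the two sides at B3LYP-D3(BJ)/def2-SVP in the gas phase. With the dispersion term off, the step shows a -36.7 kcal/mol reaction energy in electronic energy between the separate, relaxed molecules of the two sides at B3LYP/def2-SVP//B3LYP-D3(BJ)/def2-SVP in the gas phase. The next basis set has a -48.2 kcal/mol reaction energy in electronic energy between the separate, relaxed molecules of the two sides at B3LYP-D3(BJ)/6-31G(d)//B3LYP-D3(BJ)/def2-SVP in the gas phase. The remaining level has a -38.1 kcal/mol reaction energy in electronic energy between the separate, relaxed molecules of the two sides at B3LYP-D3(BJ)/def2-TZVP//B3LYP-D3(BJ)/def2-SVP in the gas phase.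

Now each barrier is set against the geometry's own level. At B3LYP-D3(BJ)/def2-SVP, in electronic energy, the D3(BJ) dispersion term lowers the barrier, counted from the separated molecules, by 9.2 kcal/mol. For the next basis set, in electronic energy in the gas phase, the change from B3LYP-D3(BJ)/def2-SVP to B3LYP-D3(BJ)/6-31G(d)//B3LYP-D3(BJ)/def2-SVP lowers the barrier, counted from the separated molecules, by 1.1 kcal/mol. For the remaining level, in electronic energy in the gas phase, the change from B3LYP-D3(BJ)/def2-SVP to B3LYP-D3(BJ)/def2-TZVP//B3LYP-D3(BJ)/def2-SVP raises the barrier, counted from the separated molecules, by 5.1 kcal/mol.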